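Start with what you are given: `[CH:9]#[N+:8][S-:6].C[C:7](C)=[CH:5]c1c(F)c(F)c(F)c(F)c1F>>C[C:7]1(C)[S:6][N:8]=[CH:9][C@@H:5]1c1c(F)c(F)c(F)c(F)c1F`. Which groups sit on the reacting atoms? Take the alkene, `C[C:7](C)=[CH:5]c1c(F)c(F)c(F)c(F)c1F`, to begin with. C7 carries two methyl groups and no hydrogen, while C5 carries one hydrogen and a pentafluorophenyl ring. The two ends of this double bond therefore bear quite different groups. Now the other partner, `[CH:9]#[N+:8][S-:6]`. It is a chain of three atoms. C9 has nothing on it but its hydrogen and is triple-bonded to N8, N8 bears the formal positive charge, and S6 at the other end bears the formal negative charge.

Which end of the chain goes to which end of the double bond? The product, `C[C:7]1(C)[S:6][N:8]=[CH:9][C@@H:5]1c1c(F)c(F)c(F)c(F)c1F`, answers that. S6 is bonded to C7, the carbon with the two methyl groups, and C9 is bonded to C5, the carbon with the fluorinated ring. The product has a five-membered ring of one sulfur, one nitrogen and three carbons, and it has no formal charges.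

What happens to each atom's neighbours? Both methyl groups stay on C7, which is now bonded to S6 and C5 as well. C5 keeps its hydrogen and its fluorinated ring and has C9 as a new neighbour. C9 keeps its hydrogen too. N8 has the same two neighbours at both ends of the reaction. The fluorinated ring itself stays as drawn throughout. C5-C7 drops to a single bond, and C9-N8 drops to a double bond. Two bonds form in this step, then: C9-C5 and S6-C7.

No structure was relaxed in a solvent: each number there rests on single points at the gas-phase geometries and is set against the gas phase; energies are electronic, at B3LYP-D3(BJ)/def2-SVP, the barrier counted from the complex of the two partners; 0.5 kcal/mol or less counts as about the same. The calculation finds a barrier of 13.1 kcal/mol in the gas phase for this step. In the conductor-like model acetonitrile raises the barrier by 0.9 kcal/mol and toluene raises it by 0.5 kcal/mol: the second counts as about the same as in the gas phase. In SMD acetonitrile raises the barrier by 1.2 kcal/mol and toluene raises it by 0.9 kcal/mol. Which of the two continuum models is used, the conductor-like one or SMD, moves the barrier by no more than 0.5 kcal/mol for either solvent. The charges are IAO charges. The labelled atoms are C9, N8 and S6 of the three-atom chain and C5 and C7 of the alkene: C9-C5 and S6-C7 form, C5-C7 drops to a single bond, and C9-N8 drops to a double bond. At the transition state the labelled atoms bear about as much charge, signs aside, as at the reactant end of the path. Of every 100 steps computed alike whose labelled atoms bear about as much charge, signs aside, at the transition state, acetonitrile in the conductor-like model lowers the barrier in 46, leaves it about the same in 36 and raises it in 18: this step is one of the 18 with the higher barrier; in SMD acetonitrile raises this step's barrier.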